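What does `C[c:8]1nc[cH:1][n:4][n:9]1.C[C:2]#[C:7]Br>>C[c:8]1nc[cH:1][c:2](C)[c:7]1Br.[N:4]#[N:9]` do to its bonds, and what does its barrier say for a next step of its class?

C8-C7 and C1-C2 have to be made, and C8-N9 and N4-C1 have to be broken.

The step drawn here, read from left to right, is a Diels-Alder reaction of a triazine or pyridazine with an alkyne in which dinitrogen leaves in the same kinetic step. From the saddle point the path followed at this level leads down to the aromatic ring and dinitrogen and passes the bicyclic adduct's geometry without stopping at a minimum.

The triazine `C[c:8]1nc[cH:1][n:4][n:9]1` has three ring nitrogens, of which N4 and N9 are neighbours. C8 is bonded to N9 and carries a methyl group; C1 is bonded to N4 and carries a hydrogen. C8 and C1 lie opposite each other in the ring. The alkyne `C[C:2]#[C:7]Br` has the triple bond C2-C7, with a methyl group on C2 and a bromine on C7. The product `C[c:2]1[cH:1]cn[c:8](C)[c:7]1Br` has a six-membered ring with one nitrogen, in which C7 bears the bromine, C2 bears the methyl group, and C2-C7 is a ring bond. N4 and N9 leave as `N#N`, whose triple bond joins these two former ring neighbours.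

Barriers from the separated molecules, in electronic energy, in the gas phase, on geometries optimised at B3LYP-D3(BJ)/def2-SVP. At M06-2X/def2-TZVP this step's barrier is 26.7 kcal/mol, at ωB97M-V/def2-TZVP 25.8 kcal/mol: a move by -0.9 kcal/mol. In its class 296 steps are computed alike, median move -0.5 kcal/mol; eight of ten moves range from -1.0 kcal/mol to -0.1 kcal/mol: this step lies inside that span. Little comes from the class's median move, -0.5 kcal/mol, so look to the allowance; the class's median added to the barrier at M06-2X/def2-TZVP estimates the barrier at ωB97M-V/def2-TZVP for a next step computed alike, 0.5 kcal/mol being the allowance: eight of ten or more of the steps counted came within the allowance. The bare distance between this step's two barriers is 0.9 kcal/mol; once the median is added the distance is 0.4 kcal/mol (the sum: 26.2 kcal/mol): within the allowance. The 296 steps counted include this step.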